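In the reactant `[CH2:8]=[CH:6][CH2:1][S@@:4](=[O:2])C1CCCC1`, sulfur S4 carries three groups: a cyclopentyl ring, the oxygen O2 and an allyl chain attached through its methylene carbon C1. C1 is joined to C6, and C6 is joined to the terminal alkene carbon C8, which bears no substituent. The step as drawn is `C1CCC([S@@:4]([CH2:1][CH:6]=[CH2:8])=[O:2])C1>>C1CCC([S:4][O:2][CH2:8][CH:6]=[CH2:1])C1`. As drawn, from left to right, this step is a [2,3]-sigmatropic rearrangement of an allylic sulfoxide or selenoxide (the Mislow-Evans type). C8-O2 forms and C1-S4 breaks. C6-C1 rises to a double bond, C8-C6 drops to a single bond and S4-O2 drops to a single bond. At the transition state the reacting atoms form a ring of five atoms.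

The forecaster reasoned that this cyclic shift should be facile. It thought the allyl chain needed only a twist to bring C8 toward O2. The forecaster judged the cyclopentyl group a spectator, and it expected a barrier close to that of an unsubstituted allyl alkyl sulfoxide. The forecaster reasoned that the bonds gained and lost should nearly balance. The forecaster expected the sulfoxide side to remain slightly favoured since its sulfur-oxygen bond should be strong.

Energies are given in electronic energy at ωB97M-V/def2-TZVP//B3LYP-D3(BJ)/def2-SVP in the gas phase and a barrier is counted from the reactant at its lowest located minimum, unless something else is named. For the saddle point, the calculation gives a 25.5 kcal/mol barrier in electronic energy above the reactant at its lowest located minimum at ωB97M-V/def2-TZVP//B3LYP-D3(BJ)/def2-SVP in the gas phase. The blind forecast of 22.0 kcal/mol for the barrier in electronic energy above the reactant at its lowest located minimum at ωB97M-V/def2-TZVP//B3LYP-D3(BJ)/def2-SVP in the gas phase proved 3.5 kcal/mol too low.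

The same saddle point can be quoted in other kinds of energy. Adding zero-point energy leaves a 24.8 kcal/mol barrier in electronic energy with zero-point energy above the reactant at its lowest located minimum at ωB97M-V/def2-TZVP//B3LYP-D3(BJ)/def2-SVP in the gas phase. Enthalpy comes next, with a 24.4 kcal/mol barrier in enthalpy above the reactant at its lowest located minimum at ωB97M-V/def2-TZVP//B3LYP-D3(BJ)/def2-SVP in the gas phase. Passing to free energy, the harmonic treatment yields a 25.2 kcal/mol barrier in free energy (harmonic, 1 atm) above the reactant at its lowest located minimum at ωB97M-V/def2-TZVP//B3LYP-D3(BJ)/def2-SVP in the gas phase. Low modes after Grimme bring a 25.1 kcal/mol barrier in free energy (low modes after Grimme, 1 atm) above the reactant at its lowest located minimum at ωB97M-V/def2-TZVP//B3LYP-D3(BJ)/def2-SVP in the gas phase. For a dissolved species, the standard state of a free energy is a unit concentration of the solute, where a gas-phase value refers to a unit pressure. At that standard state the harmonic treatment yields a 25.2 kcal/mol barrier in free energy (harmonic, 1 M) above the reactant at its lowest located minimum at ωB97M-V/def2-TZVP//B3LYP-D3(BJ)/def2-SVP in the gas phase. With low modes after Grimme, the same state carries a 25.1 kcal/mol barrier in free energy (low modes after Grimme, 1 M) above the reactant at its lowest located minimum at ωB97M-V/def2-TZVP//B3LYP-D3(BJ)/def2-SVP in the gas phase.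

The zero of the count is a choice as well. A second starting point gives the saddle point a 25.5 kcal/mol barrier in electronic energy above the minimum at the reactant end of the path at ωB97M-V/def2-TZVP//B3LYP-D3(BJ)/def2-SVP in the gas phase.

The step then leads to the sulfur-oxygen-carbon chain of the product. The path closes with a 0.6 kcal/mol reaction energy in electronic energy between the minima at the two ends of the path at ωB97M-V/def2-TZVP//B3LYP-D3(BJ)/def2-SVP in the gas phase. Its ends also show a -8.9 kcal/mol reaction energy in electronic energy between the minima at the two ends of the path at B3LYP-D3(BJ)/def2-SVP in the gas phase. The step comes to a 0.5 kcal/mol reaction energy in electronic energy between the reactant and the product, each at its lowest located minimum at ωB97M-V/def2-TZVP//B3LYP-D3(BJ)/def2-SVP in the gas phase. The blind forecast of 4.0 kcal/mol for the reaction energy in electronic energy between the reactant and the product, each at its lowest located minimum at ωB97M-V/def2-TZVP//B3LYP-D3(BJ)/def2-SVP in the gas phase proved 3.5 kcal/mol too high.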